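Bonds to make and break, read off the labels in this reaction: `O=c1o[cH:9][c:7](-c2ccccc2)[cH:1][cH:2]1.FC(F)(F)[C:4]#[CH:3]>>O=C1O[C@@H:9]2[C:7](c3ccccc3)=[CH:1][C@H:2]1[C:4](C(F)(F)F)=[CH:3]2`. The step drawn here, read from left to right, is a Diels-Alder reaction of a 2-pyrone with an alkyne.

To make: C2-C4 and C9-C3, so two bonds form, both between carbons. To break: nothing, as drawn. All the other changes are changes of bond order.

The pyrone is a six-membered ring of five carbons and one oxygen. Going round from the carbonyl carbon: ring oxygen, C9, C7, C1, C2, and back to the carbonyl carbon. C9 is bonded to the ring oxygen and carries one hydrogen. C7 carries the phenyl group. C1 and C2 carry one hydrogen each, and C2 is the ring carbon bonded to the carbonyl carbon. The partner is a terminal alkyne: C3 carries one hydrogen, C4 carries the trifluoromethyl group. The pairing as drawn puts C4, the substituted alkyne carbon, on C2, and C3, the alkyne carbon with the hydrogen, on C9.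

Written with localised bonds, the pyrone has double bonds at C2-C1 and C7-C9, and a single bond at C1-C7. C2-C1 drops to a single bond. C7-C9 drops to a single bond. C1-C7 rises to a double bond. C4-C3, triple in the alkyne, is a double bond in the product.

New in the product is a six-membered carbon ring through C2, C1, C7, C9, C3 and C4, with the carbonyl carbon and ring oxygen spanning C2 and C9 as a bridge. C2 now bears C4, and C9 now bears C3; both are stereocentres.

Both barriers are electronic energies in the gas phase, counted from the separated molecules, on geometries from B3LYP-D3(BJ)/def2-SVP. At B3LYP-D3(BJ)/def2-SVP this step's barrier is 14.9 kcal/mol, at ωB97M-V/def2-TZVP 19.4 kcal/mol: a move by +4.5 kcal/mol. The 77 steps of its class computed alike show +4.7 kcal/mol in the median for that change, eight of ten between +4.0 kcal/mol and +8.1 kcal/mol: this step lies inside that span. In eight of ten or more of these steps the class's median, added to the barrier at B3LYP-D3(BJ)/def2-SVP, gave the barrier at ωB97M-V/def2-TZVP to within 3.4 kcal/mol: on a next step of the class computed alike allow for that much. On this step itself 14.9 kcal/mol with the median added gives 19.6 kcal/mol, 0.2 kcal/mol from the 19.4 kcal/mol at ωB97M-V/def2-TZVP: within that allowance; without the median added the miss is 4.5 kcal/mol; this step is itself among the 77 steps counted.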